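In `C[C:8]([CH:4]=[CH2:6])=[CH2:5].N#C[C:7]#[CH:3]>>C[C:8]1=[CH:4][CH2:6][C:7](C#N)=[CH:3][CH2:5]1` the cyano group sits on C7, one of the four carbons that gain a bond, and the methyl group sits on C8, which forms no new bond and stands next to C5, a carbon that does. The methoxy member starts from `[CH2:6]=[CH:4][C:8](=[CH2:5])OC` and the same alkyne, `[CH:3]#[C:7]C#N`, and ends at `CO[C:8]1=[CH:4][CH2:6][C:7](C#N)=[CH:3][CH2:5]1`: the one change is a methoxy group on C8 in place of the methyl group. In both, C6-C7 and C5-C3 form. As drawn, C4-C8 rises to a double bond, while C6-C4 and C8-C5 drop to single bonds and C3-C7 drops from a triple to a double bond.

The forecaster reasoned that the barrier should fall as the diene grows richer in electrons, because the cyano group pulls density out of the triple bond. It argued that the methoxy group would donate strongly and the methyl group only weakly. The forecaster pictured the methoxy group as raising the frontier orbital of the diene markedly. It reasoned, mistakenly, that the pairing of C5 with C3 would dilute this advantage somewhat; that pairing is in fact the matched one, joining the nucleophilic end of the diene to the electrophilic end of the alkyne. The forecaster concluded that the methoxy member would have the lower barrier, and it guessed the size of the gap.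

Unless the sentence names something else, read every energy as electronic energy at ωB97M-V/def2-TZVP on geometries from B3LYP-D3(BJ)/def2-SVP in the gas phase and every barrier as measured from the separated molecules. On the order of the two members, the blind forecast that the methoxy member would have the lower barrier does not hold: the barrier in electronic energy above the separated molecules at ωB97M-V/def2-TZVP//B3LYP-D3(BJ)/def2-SVP in the gas phase for the methyl member, 19.9 kcal/mol, is lower than that for the methoxy member, 21.0 kcal/mol. The blind forecast of 2.5 kcal/mol for the gap by which the methoxy member would lie below the other, both barriers taken in electronic energy above the separated molecules at ωB97M-V/def2-TZVP//B3LYP-D3(BJ)/def2-SVP in the gas phase, came out 3.6 kcal/mol too large. The barrier in electronic energy above the separated molecules at ωB97M-V/def2-TZVP//B3LYP-D3(BJ)/def2-SVP in the gas phase of the methoxy member lies 1.1 kcal/mol above that of the methyl member.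

Now the two transition states. By bond order is meant the Wiberg bond order in the IAO basis, at B3LYP-D3(BJ)/def2-SVP. The transition state is early in both members. C5 is bonded to C8. The bond to ask about is C5-C3, then C6-C7. C5-C3 is further along than C6-C7 at the transition state of the methoxy member, and at the transition state of the methyl member, C6-C7 is less advanced than C5-C3. Set side by side, the two members are about the same in the mean share of their change in bond order that the two forming bonds have made, the share of its change in bond order that C6-C7 has made and the share of its change in bond order that C5-C3 has made, all at the transition state. On how evenly the two bonds change, the synchronicity at the transition state of the methyl member, 0.66, is larger than that at the transition state of the methoxy member, 0.55.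

At the end of the step, the reaction energy in electronic energy between the separate, relaxed molecules of the two sides at ωB97M-V/def2-TZVP//B3LYP-D3(BJ)/def2-SVP in the gas phase for the methyl member, -68.9 kcal/mol, and that for the methoxy member, -68.7 kcal/mol, are about the same. A second set of barriers stands beside these: the barrier in electronic energy above the separated molecules at B3LYP-D3(BJ)/def2-SVP in the gas phase for the methyl member, 13.3 kcal/mol, and that for the methoxy member, 13.4 kcal/mol, are about the same.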